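`C=CC[N+:6](=[CH2:2])[O-:9].c1ccc([C:1]#[CH:3])nc1`

On the nitrogen N6 of the nitrone `C=CC[N+:6](=[CH2:2])[O-:9]` sits an allyl group; N6 carries the formal positive charge, is doubly bonded to the methylene carbon C2 and singly bonded to O9, which carries the formal negative charge. The alkyne `c1ccc([C:1]#[CH:3])nc1` has a pyridine ring on C1, attached through the ring carbon next to the ring nitrogen, and one hydrogen on the terminal carbon C3. The step as drawn is `C=CC[N+:6](=[CH2:2])[O-:9].c1ccc([C:1]#[CH:3])nc1>>C=CC[N:6]1[CH2:2][CH:3]=[C:1](c2ccccn2)[O:9]1`. As drawn, from left to right, this step is a 1,3-dipolar cycloaddition of a nitrone to an alkyne.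

The nitrone reacts at its two ends, C2 and O9, with N6 between them; the alkyne reacts at C3 and C1. Two bonds form in this step. The new C2-C3 bond joins the methylene carbon to the alkyne carbon that bears hydrogen. The new O9-C1 bond joins the oxygen to the alkyne carbon that bears the pyridine ring. C2-N6 drops to a single bond, and C3-C1 drops from a triple bond to a double bond. N6-O9 is drawn as a single bond on both sides. At the saddle point the reacting atoms C1, C2, C3, N6 and O9 form a ring of five atoms. The product `C=CC[N:6]1[CH2:2][CH:3]=[C:1](c2ccccn2)[O:9]1` holds a new ring of five atoms, with nitrogen and oxygen as neighbours in it, and it carries no formal charge on N6 or O9. The allyl double bond and the pyridine ring are drawn unchanged on both sides.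

The geometries come from B3LYP-D3(BJ)/def2-SVP; the barriers, electronic energies in the gas phase, count from the separated molecules. +7.2 kcal/mol: by so much this step's barrier moves from B3LYP-D3(BJ)/def2-SVP, 3.6 kcal/mol, to ωB97M-V/def2-TZVP, 10.8 kcal/mol. In its class, 194 steps computed alike, the same change comes to +4.8 kcal/mol in the median and to between +3.5 kcal/mol and +5.6 kcal/mol in eight of ten: this step lies over the upper end of that span. In eight of ten or more of these steps the class's median, added to the barrier at B3LYP-D3(BJ)/def2-SVP, gave the barrier at ωB97M-V/def2-TZVP to within 1.3 kcal/mol: on a next step of the class computed alike allow for that much. Tried on this step: 8.4 kcal/mol expected, 10.8 kcal/mol found at ωB97M-V/def2-TZVP: off by 2.4 kcal/mol, outside the allowance.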